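`C=C/[CH:5]=[N+:8](/C)[O-:2].C/[CH:9]=[CH:3]/CO>>C=C[C@@H:5]1[N:8](C)[O:2][C@@H:3](CO)[C@@H:9]1C`

`C=C/[CH:5]=[N+:8](/C)[O-:2].C/[CH:9]=[CH:3]/C(F)(F)F>>C=C[C@H:5]1[N:8](C)[O:2][C@H:3](C(F)(F)F)[C@H:9]1C`

One class holds both reactions shown: taken from left to right as drawn, either one is a 1,3-dipolar cycloaddition of a nitrone to an alkene.

The hydroxymethyl member and the trifluoromethyl member share the same nitrone on the left-hand side: C5 is double-bonded to N8, N8 carries a methyl group and O2, and C5 carries a vinyl group. The formal charges are positive on N8 and negative on O2. Beside the nitrone stands an alkene with a C9-C3 double bond, and C9 carries a methyl group. The right-hand side of each reaction holds one molecule, a five-membered ring running from C5 through N8, O2, C3 and C9 back to C5, with no formal charges. Two bonds are present there that the left-hand side does not have: C5-C9 forms and O2-C3 forms. C5-N8 drops to a single bond, and C9-C3 drops to a single bond. The one group that is changed is the substituent on C3: a hydroxymethyl group in the hydroxymethyl member, a trifluoromethyl group in the trifluoromethyl member. On the left-hand side that group sits on the alkene carbon C3, and on the right-hand side on the ring carbon C3, which bears the new bond to O2; on each side it stands on an atom whose bonds change.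

Both reaction energies are defined alike: the difference between the separate, relaxed molecules of the two sides, with the left-hand side subtracted; what is compared throughout is the electronic reaction energy in the gas phase; lower means further towards the negative; at 1.0 kcal/mol or less apart, two reaction energies are too close to call; the four numbers rest on the structures optimised at B3LYP-D3(BJ)/def2-SVP. The reaction energies at B3LYP-D3(BJ)/def2-SVP are -25.4 kcal/mol (the hydroxymethyl member) and -23.3 kcal/mol (the trifluoromethyl member); the two differ by 2.1 kcal/mol, with the hydroxymethyl member the lower. At ωB97M-V/def2-TZVP, -32.5 kcal/mol is computed as the reaction energy of the hydroxymethyl member, -29.7 kcal/mol as that of the trifluoromethyl member: the hydroxymethyl member is lower in reaction energy by 2.8 kcal/mol. Run the trifluoromethyl member's reaction forwards and the hydroxymethyl member's backwards, on paper: the energy of that exchange is the trifluoromethyl member's reaction energy less the hydroxymethyl member's. Between B3LYP-D3(BJ)/def2-SVP and ωB97M-V/def2-TZVP the shifts in reaction energy are -7.1 kcal/mol for the hydroxymethyl member, -6.4 kcal/mol for the trifluoromethyl member; with its sign, the difference is +2.1 kcal/mol before and +2.8 kcal/mol after the change, 0.7 kcal/mol apart. Within the class (534 counted pairs from 643 reactions), one reaction energy shifts by 3.7 kcal/mol and a pair's difference by 0.8 kcal/mol (median sizes); in eight pairs out of ten the difference changes by 1.6 kcal/mol at most; for the 385 pairs that can be ranked at B3LYP-D3(BJ)/def2-SVP, the ranking at ωB97M-V/def2-TZVP is the same in 341, reversed in 1 and too close to call in 43; this pair was itself counted for the class. If a further pair from the class is to be judged, take the difference as it stands at B3LYP-D3(BJ)/def2-SVP and use that value at ωB97M-V/def2-TZVP: eight pairs out of ten stay within 1.6 kcal/mol; of the 385 ranked pairs the ranking survives in 341; a difference changes by 0.8 kcal/mol in the median, a reaction energy on its own shifts by 3.7 kcal/mol: at least twice as much; the accuracy of either level is not what these counts test. For this pair the rule is off by 0.7 kcal/mol, a miss within the 1.6 kcal/mol that covers eight pairs in ten; and the hydroxymethyl member keeps the lower reaction energy from B3LYP-D3(BJ)/def2-SVP to ωB97M-V/def2-TZVP.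

How often such an estimate holds was counted on some computed cases of the class; for further cases it may hold less often.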